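`O=[C:2]1[CH2:3]/[C:9](=C\c2ncco2)[O:4]1>>O=[C:2]=[O:4].C(c1ncco1)=[C:9]=[CH2:3]`

`O=[C:2]1[CH2:3]/[C:9](=C\c2ccncc2)[O:4]1>>O=[C:2]=[O:4].C(c1ccncc1)=[C:9]=[CH2:3]`

The pair shown is made of two reactions of a single class: each time, from left to right as drawn, a loss of carbon dioxide from a 4-alkylidene beta-lactone to an allene.

Same in both: the left-hand side is a single molecule holding a four-membered ring, and the right-hand side is two separate molecules, carbon dioxide and an allene. The ring runs C2, C3, C9, O4 and back to C2; C2 carries the carbonyl oxygen, and C9 carries an exocyclic double bond to an unlabelled methine carbon. On the right, C2 and O4 with the carbonyl oxygen make up the carbon dioxide, while C3, C9 and the methine carbon make up the allene, with C9 in the middle and C3 as its methylene end. Two ring bonds are gone: C3-C2 breaks and O4-C9 breaks. The right-hand side has two double bonds that the left-hand side lacks: C3-C9 rises to a double bond and C2-O4 rises to a double bond. The one changed group is the substituent on the methine carbon: oxazol-2-yl in the oxazol-2-yl member, 4-pyridyl in the 4-pyridyl member. On the left it sits one atom off C9, outside the four-membered ring. On the right it sits on that same carbon, the allene end that is not C3.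

A difference of 1.0 kcal/mol or less is too close to call; above that, the lower reaction energy is the more negative or less positive one; a reaction energy is, for both members, the difference between the separate, relaxed molecules of the two sides, left-hand side subtracted from right-hand side; reactants and products keep their gas-phase structures, and the solvent model is applied to these in a single-point calculation; what is compared throughout is the electronic reaction energy at B3LYP-D3(BJ)/def2-SVP.

The oxazol-2-yl member has a reaction energy of 3.4 kcal/mol in the gas phase, the 4-pyridyl member one of 0.2 kcal/mol, so that the 4-pyridyl member lies 3.2 kcal/mol lower.

In a conductor-like polarizable continuum model of acetonitrile the reaction energy of the oxazol-2-yl member is 3.6 kcal/mol and that of the 4-pyridyl member 2.5 kcal/mol: a difference of 1.1 kcal/mol, and the 4-pyridyl member lies lower.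

On paper, the 4-pyridyl member's reaction forwards and the oxazol-2-yl member's backwards add up to an exchange, whose energy is the 4-pyridyl member's reaction energy less the oxazol-2-yl member's.

Putting the conductor-like model of acetonitrile in place of the gas phase shifts the oxazol-2-yl member's reaction energy by +0.2 kcal/mol and the 4-pyridyl member's by +2.3 kcal/mol; that takes the difference from -3.2 kcal/mol to -1.1 kcal/mol: a change of 2.1 kcal/mol.

For this class the count runs over 51 pairs, which draw on 44 reactions: the median shift of a reaction energy is 1.4 kcal/mol in size, the median change of a difference 0.6 kcal/mol; eight in ten differences change by 1.2 kcal/mol or less; a lower member is named in the gas phase in 29 pairs; in the conductor-like model of acetonitrile that member stays lower in 22, gives way in none, and the call is too close in 7; this pair was itself counted for the class.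

In the case of one more pair from this class, the difference in the gas phase serves as the estimate in the conductor-like model of acetonitrile, to within 1.2 kcal/mol eight times out of ten; in 22 of the 29 ranked pairs the lower member stays the same; single reaction energies are shifted at least twice as much, 1.4 kcal/mol against 0.6 kcal/mol in the median; what is measured is the change of medium, not the error of the continuum model.

This pair's own difference changes by 2.1 kcal/mol between the two settings, outside the rule's 1.2 kcal/mol; the 4-pyridyl member stays the lower member, in the gas phase and in the conductor-like model of acetonitrile.

How often such an estimate holds was counted on some computed cases of the class; for further cases it may hold less often.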